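Begin with the groups, and keep this drawing in front of you: `C/[N+:4]([CH2-:8])=[CH:5]/C#N.Br[C:9]#[CH:2]>>C[N:4]1[CH2:8][C:9](Br)=[CH:2][C@H:5]1C#N`. What does each reacting atom carry? Start on the left, with the azomethine ylide. C5 carries one hydrogen and a cyano group. C8 is a methylene end, with two hydrogens and a formal negative charge. Between them stands N4, with a formal positive charge, and N4 also carries a methyl group. Now the other partner. The alkyne has two carbons, C9 and C2, joined by a triple bond. C9 carries a bromine atom, and C2 carries one hydrogen. The two ends of the alkyne are therefore different: one bears a halogen, the other a hydrogen.

As drawn, from left to right, this step is a 1,3-dipolar cycloaddition of an azomethine ylide to an alkyne.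

Which atoms meet? Compare the two sides of the arrow. In the product C5 is bonded to C2, and C8 is bonded to C9. Two bonds form, then: C5-C2 and C8-C9. C2-C9, a triple bond on the left, drops to a double bond on the right. Does anything leave? No: every atom of both partners is still there in the product.

What becomes of the nitrogen? The carbon-nitrogen double bond of the ylide has no counterpart in the product. The nitrogen there has three single bonds and no formal charge, and the methylene end has no negative charge either. And the overall shape? Follow the atoms round: N4, C8, C9, C2, C5, and back to N4. The product is a five-membered ring.

Now look at the substituents again, in their new places. The bromine stays on C9, at one end of the ring's double bond. The hydrogen stays on C2, at the other end of it. The cyano group stays on C5, and C5 is now drawn as a stereocentre, with the cyano group and one hydrogen on it. C8 is now a ring methylene, with the nitrogen on one side and C9 on the other. The methyl group stays on N4.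

Energies are electronic, at B3LYP-D3(BJ)/def2-SVP in the gas phase, counted from the complex of the two partners; how far a bond has come means the share made of its change in Wiberg bond order between the path's two ends. The step has a barrier of 6.3 kcal/mol and a reaction energy of -72.4 kcal/mol. At the saddle point C5-C2 measures 2.61 Å (bond order 0.17) and C8-C9 measures 2.38 Å (bond order 0.23). 20%: so far, on the mean, the two forming bonds have come at the saddle point; over 123 steps of the class, computed alike, the median is 21%, and the middle eight tenths run from 15% to 23%: this step lies inside that span. These steps split at their median reaction energy, -67.2 kcal/mol: the more downhill half has its saddle points at a median of 19%, the other half at 22%: in this class the bonds have come less far at the saddle points of the more downhill steps; this step is of the more downhill half. Three classes, computed alike and ordered by their median reaction energies, each with that median and, behind it, the median of how far the bonds have come at its saddle points: this step's class, 123 steps: -67.2 kcal/mol, 21%; a hetero-Diels-Alder reaction of a heterodiene with an alkene, 165 steps: -29.0 kcal/mol, 35%; a 1,3-shift of a silyl group from nitrogen to oxygen, 46 steps: +9.2 kcal/mol, 51%. Eight of ten or more of the steps of this step's class keep within 6 points of its median; allow for as much on a next step of the class; less far the more downhill that next step is.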